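`C[N+:9]([B-:3](F)(F)[CH2:1][C:6](c1ccco1)=[CH2:5])=[CH2:7]>>C[N:9]([B:3](F)F)[CH2:7][CH2:5][C:6](c1ccco1)=[CH2:1]`

`C[N+:9]([B-:3](F)(F)[CH2:1][C:6](c1cccc(Cl)c1)=[CH2:5])=[CH2:7]>>C[N:9]([B:3](F)F)[CH2:7][CH2:5][C:6](c1cccc(Cl)c1)=[CH2:1]`

The two reactions drawn here belong to one class: read from left to right, each is a transfer of the allyl group from boron to the imine carbon within the adduct of an allylborane with an imine, over a ring of six, giving an aminoborane.

The single change between the two structures is the group on C6: a 2-furyl group in the 2-furyl member, a 3-chlorophenyl group in the 3-chlorophenyl member. The 2-furyl group is a five-membered ring of four carbons and one oxygen, joined to C6 through the carbon next to that oxygen. The 3-chlorophenyl group is a benzene ring with a chlorine meta to the bond to C6. All else is common to both members. Each reactant is neutral overall and carries two formal charges. N9 bears the plus charge, with a methyl group, a double bond to the methylene carbon C7 and a bond to B3. B3 bears the minus charge, with two fluorines and the methylene carbon C1. C1 is joined to C6, which is doubly bonded to the terminal carbon C5. In each member, C5-C7 forms and C1-B3 breaks. C5-C6 drops to a single bond, C6-C1 rises to a double bond, and N9-C7 drops to a single bond. The ring of six runs B3, C1, C6, C5, C7, N9. The varied group stands on C6, a ring atom at which no bond forms or breaks, and C6 is next to C5 and to C1, which do gain and lose a bond. Each product is a neutral aminoborane: N9 carries the methyl group, B3 with its two fluorines, and C7, which is joined through C5 to C6. C6 keeps its 2-furyl or 3-chlorophenyl group and ends in the methylene carbon C1 by a double bond.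

The zero of both barriers is the reactant at its lowest located minimum; which barrier is the lower is said only for gaps over 1.0 kcal/mol; no structure is optimised anew in the solvent model: the geometries are the gas-phase ones; the kind of energy and the level stay the same throughout: electronic energy, at B3LYP-D3(BJ)/def2-SVP.

In the gas phase the calculation gives 3.3 kcal/mol for the 2-furyl member and 3.9 kcal/mol for the 3-chlorophenyl member; with 0.6 kcal/mol between the two, the barriers are too close to call.

For the 2-furyl member the barrier in a conductor-like polarizable continuum model of acetonitrile is 4.7 kcal/mol, for the 3-chlorophenyl member it is 5.9 kcal/mol; between the two lies a gap of 1.2 kcal/mol, the 2-furyl member being the lower.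

Going from the gas phase to the conductor-like model of acetonitrile, the barrier of the 2-furyl member moves by +1.4 kcal/mol, that of the 3-chlorophenyl member by +2.0 kcal/mol; with its sign, as the 3-chlorophenyl member's barrier less the 2-furyl member's, the gap reads +0.6 kcal/mol and then +1.2 kcal/mol: a move of 0.6 kcal/mol.

Among 182 counted pairs that 134 reactions of the class form, by size, the median move is 2.0 kcal/mol for a barrier and 0.5 kcal/mol for a gap, and eight gaps of ten move by 1.0 kcal/mol or less; 117 of the pairs have a gap that is called in the gas phase: in the conductor-like model of acetonitrile the order is kept in 102 of these, turned round in none and too close to call in 15; this pair is among those counted.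

With a further pair of the class in view, the gap in the gas phase carries over to the conductor-like model of acetonitrile as it is, within 1.0 kcal/mol in eight cases of ten; against a gap's 0.5 kcal/mol, a barrier's own median move is 2.0 kcal/mol: twice as much or more; these numbers are on the change of medium alone, not on how true the continuum model is.

For this pair the gap's move is 0.6 kcal/mol: within the 1.0 kcal/mol that covers eight cases of ten; the order of the two is too close to call in the gas phase and called in the conductor-like model of acetonitrile, with the 2-furyl member the lower.

How often such an estimate holds was counted on some computed cases of the class; for further cases it may hold less often.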